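Two new bonds have to be made in `[CH:6]#[N+:1][NH-:5].CC(C)(C)O/[CH:7]=[CH:8]/C>>CC(C)(C)O[C@@H:7]1[NH:5][N:1]=[CH:6][C@H:8]1C`: C6-C8 forms and N5-C7 forms. No bond is drawn as breaking. C7-C8 drops to a single bond, and C6-N1, triple on the left, is double on the right. In the product, C6, C8, C7, N5 and N1 make a ring of five atoms, with the tert-butoxy group on C7 and the methyl group on C8. The step drawn here, read from left to right, is a 1,3-dipolar cycloaddition of a nitrile imine to an alkene.

What has to be known before any height can be trusted? The saddle point and the minima on both sides were optimised at B3LYP-D3(BJ)/def2-SVP, and every other level here is a single point on those geometries. The doubts are plain. How high is the barrier at the level of the geometry? And what happens to that number when the level changes and the structures stay put? Every number needs its convention: the level is B3LYP-D3(BJ)/def2-SVP in the gas phase, the energies are given in electronic energy and a barrier is counted from the separated molecules, unless something else is named.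

The shifts come ahead of the heights, level by level. Take M06-2X/6-311+G(d,p) to begin with, which differs from the geometry's own level in functional and in basis set. What does it do to the barrier? Going from B3LYP-D3(BJ)/def2-SVP to M06-2X/6-311+G(d,p)//B3LYP-D3(BJ)/def2-SVP, in electronic energy in the gas phase, raises the barrier, counted from the separated molecules, by 2.8 kcal/mol. Now keep that functional and exchange the basis set, which gives M06-2X/def2-TZVP. What is the shift this time? Going from B3LYP-D3(BJ)/def2-SVP to M06-2X/def2-TZVP//B3LYP-D3(BJ)/def2-SVP, in electronic energy in the gas phase, raises the barrier, counted from the separated molecules, by 5.4 kcal/mol. The remaining level, ωB97M-V/def2-TZVP, keeps this basis set and exchanges the functional. Where does that leave the barrier? Going from B3LYP-D3(BJ)/def2-SVP to ωB97M-V/def2-TZVP//B3LYP-D3(BJ)/def2-SVP, in electronic energy in the gas phase, raises the barrier, counted from the separated molecules, by 4.1 kcal/mol.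

A shift is only a difference, and a sceptic wants the heights themselves. With the saddle point and the minima on both sides kept as optimised at B3LYP-D3(BJ)/def2-SVP, the barrier in electronic energy above the separated molecules in the gas phase comes to 4.1 kcal/mol at B3LYP-D3(BJ)/def2-SVP, 6.9 kcal/mol at M06-2X/6-311+G(d,p), 9.5 kcal/mol at M06-2X/def2-TZVP and 8.2 kcal/mol at ωB97M-V/def2-TZVP.

One question remains: what sign and size does the reaction energy take at each of these levels? The calculation finds a -64.0 kcal/mol reaction energy in electronic energy between the separate, relaxed molecules of the two sides at B3LYP-D3(BJ)/def2-SVP in the gas phase. Next comes a -70.3 kcal/mol reaction energy in electronic energy between the separate, relaxed molecules of the two sides at M06-2X/6-311+G(d,p)//B3LYP-D3(BJ)/def2-SVP in the gas phase. Behind it stands a -66.6 kcal/mol reaction energy in electronic energy between the separate, relaxed molecules of the two sides at M06-2X/def2-TZVP//B3LYP-D3(BJ)/def2-SVP in the gas phase. The series ends with a -70.3 kcal/mol reaction energy in electronic energy between the separate, relaxed molecules of the two sides at ωB97M-V/def2-TZVP//B3LYP-D3(BJ)/def2-SVP in the gas phase.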